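What has to change in `C[S:5][O:3][C@H:6](C)[C:9]#[C:2]C(F)F>>C[S@:5](=[O:3])[C:2](C(F)F)=[C:9]=[CH:6]C`, and how far apart do two kinds of calculation put its barrier?

C2-S5 has to form and C6-O3 has to break. As drawn, from left to right, this step is a [2,3]-sigmatropic rearrangement of a propargylic sulfenate to an allenyl sulfoxide. Take the reactant, `C[S:5][O:3][C@H:6](C)[C:9]#[C:2]C(F)F`, along its chain. S5 carries a methyl group and is joined by a single bond to O3. O3 sits on C6, a stereocentre that bears a methyl group and a hydrogen. C6 is joined to C9, and C9 is tied to C2 by a triple bond, with a difluoromethyl group on C2. The reacting ends of the carbon chain, C6 and C2, stand on either side of C9. In the product, `C[CH:6]=[C:9]=[C:2](C(F)F)[S@:5](C)=[O:3]`, C2 bears S5 beside its difluoromethyl group. C9-C6 rises to a double bond, and C2-C9, triple in the reactant, is now a double bond, which gives an allene with C9 between C2 and C6. O3-S5 rises to a double bond, and S5 is now the stereocentre.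

Gas phase, electronic energies, barriers from the reactant at its lowest located minimum; the geometries come from B3LYP-D3(BJ)/def2-SVP. The barrier of this step: 16.6 kcal/mol at B3LYP-D3(BJ)/def2-SVP; 11.5 kcal/mol at B3LYP-D3(BJ)/def2-TZVP; the move, -5.1 kcal/mol. Its class, 138 steps computed alike, has a median of -5.2 kcal/mol for that change, with eight of ten from -6.1 kcal/mol to -4.3 kcal/mol: this step lies inside that span. Take the barrier at B3LYP-D3(BJ)/def2-SVP of a next step computed alike and add the median of its class; the barrier at B3LYP-D3(BJ)/def2-TZVP should lie within 0.9 kcal/mol of that: no fewer than eight of ten counted steps lay within the allowance. Left as it stands, this step's 16.6 kcal/mol at B3LYP-D3(BJ)/def2-SVP lies 5.1 kcal/mol from its barrier at B3LYP-D3(BJ)/def2-TZVP; after the median is added the sum, 11.4 kcal/mol, stands 0.1 kcal/mol away, within the allowance. This step does not belong to the 138 steps counted.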